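`C[Se@:3](=[O:4])[C@:2](C)(CCC1CC1)[CH3:9]>>C[Se:3][OH:4].C[C:2](CCC1CC1)=[CH2:9]`

`CCC(=O)CC[C@@:2](C)([CH3:9])[Se@@:3](C)=[O:4]>>CCC(=O)CC[C:2](C)=[CH2:9].C[Se:3][OH:4]`

As drawn, from left to right, either reaction is a selenoxide syn elimination.

The single change between the two structures stands at the end of the side chain: the cyclopropyl member carries a cyclopropyl group there, the propanoyl member a propanoyl group. The cyclopropyl group is a three-membered carbon ring. The propanoyl group is a ketone carbonyl bearing an ethyl group. Everything else is common to both molecules. Each is a selenoxide whose selenium, Se3, bears a methyl group and the oxygen O4 and is bonded to the quaternary carbon C2. C2 also carries an unlabelled methyl group, the methyl carbon C9 with its hydrogen H9, and a chain of two methylene units that ends in the changed group. Both methylene units lie between C2 and that group, which stands on no atom that gains or loses a bond and next to none. In both reactions H9-O4 forms, H9-C9 breaks and C2-Se3 breaks, while C9-C2 rises to a double bond and Se3-O4 drops to a single bond. One product is the same in both cases: Se3 keeps its methyl group and O4, and O4 now bears the former H9. The other is an alkene with C9 as its terminal methylene and the changed group still at the end of the chain on C2.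

No lower barrier is named where the two lie within 1.0 kcal/mol; every barrier below is an electronic energy in the gas phase; the energies at both levels rest on the geometries optimised at B3LYP-D3(BJ)/def2-SVP; the zero of both barriers is the reactant at its lowest located minimum.

At B3LYP-D3(BJ)/def2-SVP, the cyclopropyl member has a barrier of 16.6 kcal/mol and the propanoyl member one of 18.9 kcal/mol: the cyclopropyl member has the lower barrier, by 2.3 kcal/mol.

At B3LYP-D3(BJ)/def2-TZVP the calculation gives 19.2 kcal/mol for the cyclopropyl member and 21.5 kcal/mol for the propanoyl member: the two lie 2.3 kcal/mol apart, and the cyclopropyl member has the lower barrier.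

Between B3LYP-D3(BJ)/def2-SVP and B3LYP-D3(BJ)/def2-TZVP the two barriers move by +2.6 kcal/mol (the cyclopropyl member) and +2.6 kcal/mol (the propanoyl member); the gap, the propanoyl member's barrier less the cyclopropyl member's, stays at +2.3 kcal/mol: unchanged to the tenth.

With 62 pairs of 64 reactions of this class counted, the same change of level moves a barrier by 2.5 kcal/mol in the median and a pair's gap by 0.5 kcal/mol, sizes without sign; eight of ten gaps move by 1.0 kcal/mol or less; the order that is called at B3LYP-D3(BJ)/def2-SVP, in 48 pairs, stands at B3LYP-D3(BJ)/def2-TZVP in 43, is turned round in none and is too close to call in 5; the count takes in this pair too.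

With a further pair of the class in view, the gap at B3LYP-D3(BJ)/def2-SVP stands for the gap at B3LYP-D3(BJ)/def2-TZVP, give or take 1.0 kcal/mol in eight cases of ten; the barriers themselves move at least twice as far: 2.5 kcal/mol in the median against 0.5 kcal/mol; these numbers are on the change of level alone, not on how true either level is.

The gap of this pair moves by 0.0 kcal/mol, which lies within the 1.0 kcal/mol that covers eight cases of ten; the pair's order holds: the cyclopropyl member has the lower barrier at B3LYP-D3(BJ)/def2-SVP and at B3LYP-D3(BJ)/def2-TZVP.

How often such an estimate holds was counted on some computed cases of the class; for further cases it may hold less often.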